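As drawn in `N#CC[N:6]=[N+:9]=[N-:3].OC[C:4]#[CH:7]>>N#CC[n:6]1[n:9][n:3][c:4](CO)[cH:7]1`, N6 of the azide bears a methylene group, and that methylene group bears a cyano group. The azide chain runs from N6 through N9 to N3, with double bonds drawn along it, a formal positive charge on N9 and a formal negative charge on N3. In the alkyne, C4 and C7 are joined by a triple bond; C4 bears a hydroxymethyl group and C7 bears a hydrogen. The two ends of the azide chain differ, and so do the two carbons of the triple bond, so the drawn product records one particular pairing: N6 with C7, and N3 with C4. Two bonds form in this step, N6-C7 and N3-C4, and each joins an end of the azide chain to a carbon of the alkyne. The product is a triazole, a ring of five atoms with three nitrogens and two carbons. N9 takes no new partner: it stays bonded to N6 and N3 and stands between them in the ring. C7, with its hydrogen, stands between N6 and C4. The substituents keep their places, the methylene group on N6 and the hydroxymethyl group on C4, and the cyano and hydroxyl groups keep all their bonds. At the saddle point, N6, N9, N3, C4 and C7 form a ring of five atoms. What remains to ask is how high that saddle point stands above the two partners.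

Energies are electronic, at B3LYP-D3(BJ)/def2-SVP; the barrier is counted from the complex of the two partners; each number in a solvent rests on single points at the gas-phase geometries and is set against the gas phase; 0.5 kcal/mol or less counts as about the same. The calculation finds a barrier of 18.2 kcal/mol in the gas phase for the closure of this ring. With the conductor-like model, acetonitrile raises the barrier by 0.8 kcal/mol; toluene raises it by 0.5 kcal/mol: the second counts as about the same as in the gas phase. With SMD, acetonitrile raises the barrier by 0.4 kcal/mol; toluene lowers it by 0.2 kcal/mol: both count as about the same as in the gas phase. Between the conductor-like model and SMD the barrier differs most for toluene: by 0.7 kcal/mol, SMD's being the lower. Charges are IAO charges. The labelled atoms are N6, N9 and N3 of the azide chain and C4 and C7 of the alkyne; at them N6-C7 and N3-C4 form, while N6-N9, N9-N3 and C7-C4 lose bond order. Signs aside, the labelled atoms bear 0.25 e less charge at the transition state than at the reactant end of the path. Of every 100 steps computed alike whose labelled atoms bear over 0.10 e less charge, signs aside, at the transition state, acetonitrile in the conductor-like model lowers the barrier in 31, leaves it about the same in 37 and raises it in 32: this step is one of the 32 with the higher barrier; in SMD acetonitrile leaves this step's barrier about the same.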